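`[H]/N=[C:8](\C)[C:4](C)(C)[C:9](O)=[O:7]`

Student: How high is the barrier when C8 in `[H]/N=[C:8](\C)[C:4](C)(C)[C:9](O)=[O:7]` shifts from carbon to oxygen, and what does the transition state look like?

Let us begin with what the forecaster could see. It had the two drawn structures, the list of bonds that change, the method and the medium, and the questions to be answered. It saw no number from the calculation.

Here is what anyone can read off the drawings. In the reactant, C8 carries the imine nitrogen and a methyl group and is bonded to C4. C4 bears two methyl groups and the acid carbon C9. In the product `[H]/N=[C:8](\C)[O:7][C:9](O)=[C:4](C)C`, C8 is bonded to O7. Set side by side, the drawings say this: C8-O7 forms, C4-C8 breaks, C4-C9 rises to a double bond, and C9-O7 drops to a single bond. The four reacting atoms C4, C8, O7 and C9 close a ring of four at the saddle point.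

Now the reasoning of the forecaster. The forecaster judged a four-centre shift of a carbon group from carbon to oxygen to be geometrically and orbitally unfavourable, so it expected a costly step. The forecaster thought that the two methyl groups on C4 would steady whatever partial character builds up there, and that this should take something off the barrier. The forecaster reasoned that the imine nitrogen could take up electron density as the carbon-carbon bond stretches, which should help C8 to bridge to oxygen. The forecaster held that the product should lie above the reactant. It reasoned that this would pull the transition state toward the product, yet it expected a balanced picture with both partial bonds stretched to a like extent. Its guess for the look of the transition state was central.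

Now the calculation, geometry first. The saddle point shows lengths of 1.88 Å for C8-O7 and 2.34 Å for C4-C8 at the transition state. For what comes next a definition is needed: by bond order is meant the Wiberg bond order in the IAO basis, by charge the IAO charge, at B3LYP-D3(BJ)/def2-SVP on the data set's geometries. The calculation gives a C8-O7 bond order of 0.36 at the transition state and a C4-C8 bond order of 0.22. The two other ring bonds show a C4-C9 bond order of 1.29 and a C9-O7 bond order of 1.18. On how far each has come: C8-O7 has made 34% of its change in bond order, and C4-C8 has made 78% of its change in bond order. The picture is less balanced than the forecaster expected, with C4-C8 stretched further than C8-O7. As a mean, on average the two forming and breaking bonds stand at 56% of their change in bond order.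

Now the energies, with their convention: energies are given in electronic energy at B3LYP-D3/TZVP in the gas phase, unless something else is named, and a barrier is counted from the reactant as the data set optimised it on its own. The energies are the RGD1 data set's own, at B3LYP-D3/TZVP; the set assigned the saddle point to this reaction with a trained classifier and reports no path followed from it at a DFT level; bond orders and charges are ours, at B3LYP-D3(BJ)/def2-SVP on the data set's geometries. The calculation gives a 77.1 kcal/mol barrier in electronic energy at B3LYP-D3/TZVP in the gas phase (above the reactant as the data set optimised it on its own). Between the two sides it gives a reaction energy of 18.9 kcal/mol in electronic energy at B3LYP-D3/TZVP in the gas phase (between the molecules of the two sides, each as the data set optimised it on its own). For the back reaction it gives a 58.2 kcal/mol reverse barrier in electronic energy at B3LYP-D3/TZVP in the gas phase (above the product as the data set optimised it on its own).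

Now the verdicts, guess by guess. On the forming bond: the blind forecast of 1.90 Å for C8-O7 at the transition state came out 0.02 Å too long, which counts as a hit. On the breaking bond: the forecast of 2.10 Å for C4-C8 came out 0.24 Å too short. On the look of the saddle point: the blind forecast that the transition state would be central holds: the saddle point is central. On the height of the step: the blind forecast of 47.0 kcal/mol for the barrier in electronic energy at B3LYP-D3/TZVP in the gas phase (above the reactant as the data set optimised it on its own) came out 30.1 kcal/mol too low.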